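Let us begin with what the forecaster could see, and what not. It saw the drawn structures, the list of bonds that change, and the method to be used. It saw no energy, no length and no charge from the calculation.

Here is the reactant, with labels: `N[C:9](C/[C:1](N)=[C:7](/N)O)=[O:3]`. Look at what is bonded to what. C9 is the carbon of an amide carbonyl group, and O3 is its oxygen. A methylene group links C9 to C1. C1 carries an amino group and is doubly bonded to C7, which bears both an amino group and a hydroxyl group. The product is `N[C:9]12C[C:1]1(N)[C:7](N)(O)[O:3]2`.

Which bonds must change? C9-C1 forms, and C7-O3 forms. C7-C1 drops to a single bond, and C9-O3 drops to a single bond. The four reacting atoms make a ring of four. C9 and C1 were already joined through the methylene group, so a ring of three carbons closes in the same step, fused to the four-membered ring that holds the oxygen.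

How did the forecaster go on from there? The forecaster reasoned that two double bonds closing to a four-membered ring in even fashion would be disfavoured by the orbitals. It expected the fused bicyclic product to lie high in energy. The forecaster concluded that the step should cost a great deal and that the transition state should therefore be late.

And the two new bonds? The forecaster argued that the amino and hydroxyl groups on C7 would polarize the double bond and make C1 its nucleophilic end. It pictured C9 as the electrophilic partner. The forecaster expected C1 to attack C9 to start with, and it expected positive character to build at C7 with support from the two groups there. O3 should then close onto C7, in the forecaster's view. At the transition state it expected the carbon-carbon bond to be the more advanced of the two and the carbon-oxygen bond to be the longer one. The forecaster thought that the closing of the small carbon ring would add to the cost, and it expected no help from a surrounding medium for a polarized transition state.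

Now to the calculation, geometry to begin with. The saddle point that the calculation gives shows 1.52 Å for C9-C1 and 2.05 Å for C7-O3 at the transition state. For reference, the calculation gives a C9-C1 distance of 1.50 Å at the product end of the path and a C7-O3 distance of 1.50 Å.

How far has each bond come? A word on terms: by bond order is meant the Wiberg bond order in the IAO basis, by charge the IAO charge, at B3LYP-D3(BJ)/def2-SVP. On that count, C9-C1 stands at 92% of its change in bond order at the transition state, while C7-O3 stands at 36% of its change in bond order. As for the sequence, along the path C9-C1 changes before C7-O3, and the path runs in one stage.

What do the charges say about the polarization? The calculation gives C7 with a charge of 0.33 e at the reactant end of the path and O3 with a charge of -0.49 e. At the saddle point it gives C7 with a charge of 0.47 e at the transition state and O3 with a charge of -0.70 e.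

You now need an energy, and with it a convention: unless something else is named, an energy here is an electronic energy at M06-2X/def2-TZVP on geometries from B3LYP-D3(BJ)/def2-SVP in the gas phase, and a barrier is counted from the minimum at the reactant end of the path. The calculation gives a barrier of 58.0 kcal/mol in electronic energy above the minimum at the reactant end of the path at M06-2X/def2-TZVP//B3LYP-D3(BJ)/def2-SVP in the gas phase. For the whole step it gives a reaction energy of 43.2 kcal/mol in electronic energy between the minima at the two ends of the path at M06-2X/def2-TZVP//B3LYP-D3(BJ)/def2-SVP in the gas phase.

Now take the guesses one at a time. On the climb: the blind forecast of 52.0 kcal/mol for the barrier in electronic energy above the minimum at the reactant end of the path at M06-2X/def2-TZVP//B3LYP-D3(BJ)/def2-SVP in the gas phase came out 6.0 kcal/mol too low. On the place of the saddle point along the path: the blind forecast that the transition state would be late holds: the transition state is late. On the carbon-carbon distance: the blind forecast of 1.98 Å for C9-C1 at the transition state came out 0.46 Å too long. On the carbon-oxygen distance: the forecast of 2.20 Å for C7-O3 came out 0.15 Å too long, which counts as a hit.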